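`C/[N:4]=[N+:7](\C)[N-:2]C(=O)C(F)(F)F.C[C:3](C)=[CH2:8]`

Notes to self, starting with what sits where. N4 carries a methyl group, N7 in the middle carries a methyl group and the formal positive charge, and N2 carries the formal negative charge and a trifluoroacetyl group. On the alkene, C3 carries two methyl groups and C8 is a methylene end. The whole step as drawn: `C/[N:4]=[N+:7](\C)[N-:2]C(=O)C(F)(F)F.C[C:3](C)=[CH2:8]>>C[N:4]1[N:7](C)[N:2](C(=O)C(F)(F)F)[C:3](C)(C)[CH2:8]1`. Two bonds form, N4-C8 and N2-C3. The product is a five-membered ring of three nitrogens and two carbons. The step drawn here, read from left to right, is a 1,3-dipolar cycloaddition of an azimine to an alkene.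

What would one predict from the drawing alone? The forecaster reasoned that the trifluoroacetyl group would pull the negative charge of N2 into its carbonyl and make the dipole a poorer electron donor. It reasoned that the alkene with only two methyl groups would be unactivated, so the main orbital interaction should be weak. The forecaster expected the fully substituted C3 meeting the acylated N2 to cost energy too. For the overall energy, the forecaster reasoned that trading two pi bonds for two new sigma bonds would release much energy. It expected the two nitrogen-nitrogen single bonds of the ring to give some of that back. It expected the same of the lost stabilisation of the acylated dipole and of the quaternary C3 next to N2.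

Before any figure, the convention: barriers are counted from the separated molecules; unless something else is named they are given in electronic energy, in the gas phase, at ωB97M-V/def2-TZVP//B3LYP-D3(BJ)/def2-SVP. The calculation places the climb at a 14.7 kcal/mol barrier in electronic energy above the separated molecules at ωB97M-V/def2-TZVP//B3LYP-D3(BJ)/def2-SVP in the gas phase. The blind forecast of 22.0 kcal/mol for the barrier in electronic energy above the separated molecules at ωB97M-V/def2-TZVP//B3LYP-D3(BJ)/def2-SVP in the gas phase lies 7.3 kcal/mol over the calculated value.

Now the kinds of energy, one at a time. The next entry is a 16.0 kcal/mol barrier in electronic energy with zero-point energy above the separated molecules at ωB97M-V/def2-TZVP//B3LYP-D3(BJ)/def2-SVP in the gas phase. The enthalpy of activation is the enthalpy difference between the saddle point and the separated molecules, so electronic energy plus zero-point, thermal and pressure-volume terms. For this step the computed value is a 15.3 kcal/mol barrier in enthalpy above the separated molecules at ωB97M-V/def2-TZVP//B3LYP-D3(BJ)/def2-SVP in the gas phase. Free energy then brings a 29.7 kcal/mol barrier in free energy (harmonic, 1 atm) above the separated molecules at ωB97M-V/def2-TZVP//B3LYP-D3(BJ)/def2-SVP in the gas phase. Changing the standard state brings a 27.8 kcal/mol barrier in free energy (harmonic, 1 M) above the separated molecules at ωB97M-V/def2-TZVP//B3LYP-D3(BJ)/def2-SVP in the gas phase. Treating the low modes differently as well gives a 27.9 kcal/mol barrier in free energy (low modes after Grimme, 1 M) above the separated molecules at ωB97M-V/def2-TZVP//B3LYP-D3(BJ)/def2-SVP in the gas phase.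

Same geometries now, other levels. On the geometries optimised at B3LYP-D3(BJ)/def2-SVP, the saddle point's and those of the minima on both sides, the barrier in electronic energy above the separated molecules in the gas phase comes to 7.0 kcal/mol at B3LYP-D3(BJ)/def2-SVP, 6.7 kcal/mol at B3LYP-D3(BJ)/6-31G(d), 12.6 kcal/mol at PBE0-D3(BJ)/def2-TZVP, 12.9 kcal/mol at ωB97X-D/6-311+G(d,p) and 14.7 kcal/mol at ωB97M-V/def2-TZVP. Set against the geometry's own level, in electronic energy in the gas phase, the change from B3LYP-D3(BJ)/def2-SVP to PBE0-D3(BJ)/def2-TZVP//B3LYP-D3(BJ)/def2-SVP raises the barrier, counted from the separated molecules, by 5.6 kcal/mol.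

Continuum solvent comes last. With one solvent, going from the gas phase to a conductor-like polarizable continuum model of acetonitrile at B3LYP-D3(BJ)/def2-SVP, in electronic energy, raises the barrier, counted from the separated molecules, by 3.8 kcal/mol. With the other, going from the gas phase to a conductor-like polarizable continuum model of toluene at B3LYP-D3(BJ)/def2-SVP, in electronic energy, raises the barrier, counted from the separated molecules, by 2.2 kcal/mol.

Then where the step leads. The step has a -35.8 kcal/mol reaction energy in electronic energy between the minima at the two ends of the path at ωB97M-V/def2-TZVP//B3LYP-D3(BJ)/def2-SVP in the gas phase. The blind forecast of -30.0 kcal/mol for the reaction energy in electronic energy between the separate, relaxed molecules of the two sides at ωB97M-V/def2-TZVP//B3LYP-D3(BJ)/def2-SVP in the gas phase lies 17.1 kcal/mol over the calculated value.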